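Look at what sits on the reacting atoms in `C[N:8]=[N+:9]=[N-:3].CC(C)O[CH:1]=[C:7](C)C>>CC(C)O[C@H:1]1[N:8](C)[N:9]=[N:3][C:7]1(C)C`. In the chain of three nitrogens, N8 carries a methyl group, N9 in the middle has the formal plus charge, and N3 at the end has the formal minus charge. On the alkene, C1 carries one hydrogen and an isopropoxy group through its oxygen, while C7 carries two methyl groups.

Which ends meet? N8 goes to C1 and N3 goes to C7, so two bonds form, N8-C1 and N3-C7. The C1-C7 double bond drops to a single bond, and so does N8-N9. What you get is a five-membered ring of C1, N8, N9, N3 and C7. The step drawn here, read from left to right, is a 1,3-dipolar cycloaddition of an azide to an alkene.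

The saddle point and the minima on both sides were optimised at B3LYP-D3(BJ)/def2-SVP, and every other level you meet today is a single point on those geometries. Two questions are open. How high is the barrier at each level? And what does each level give for the whole step?

What follows is electronic energy at B3LYP-D3(BJ)/def2-SVP in the gas phase, with each barrier counted from the separated molecules, wherever nothing else is named. On the way to the ring stands a barrier of 13.3 kcal/mol above the separated molecules, in electronic energy at B3LYP-D3(BJ)/def2-SVP in the gas phase. Now take the same structures to the second level, where the calculation gives a barrier of 19.9 kcal/mol above the separated molecules, in electronic energy at B3LYP/6-31G(d)//B3LYP-D3(BJ)/def2-SVP in the gas phase. And the third level? There you find a barrier of 21.9 kcal/mol above the separated molecules, in electronic energy at ωB97X-D/def2-TZVP//B3LYP-D3(BJ)/def2-SVP in the gas phase.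

Now look at the whole step, from the two separate molecules to the ring. The optimised minima give a reaction energy that comes to -30.5 kcal/mol between the separate, relaxed molecules of the two sides, in electronic energy at B3LYP-D3(BJ)/def2-SVP in the gas phase. Single points on those minima then give a reaction energy that comes to -23.4 kcal/mol between the separate, relaxed molecules of the two sides, in electronic energy at B3LYP/6-31G(d)//B3LYP-D3(BJ)/def2-SVP in the gas phase. The third level gives a reaction energy that comes to -31.2 kcal/mol between the separate, relaxed molecules of the two sides, in electronic energy at ωB97X-D/def2-TZVP//B3LYP-D3(BJ)/def2-SVP in the gas phase.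

Back to the barrier, then, and to the distance between the levels. How far apart are they, level by level? Take the second level again: with B3LYP-D3(BJ)/def2-SVP as the reference, B3LYP/6-31G(d)//B3LYP-D3(BJ)/def2-SVP gives a barrier, counted from the separated molecules, that is 6.6 kcal/mol higher, in electronic energy in the gas phase. Then the third: with B3LYP-D3(BJ)/def2-SVP as the reference, ωB97X-D/def2-TZVP//B3LYP-D3(BJ)/def2-SVP gives a barrier, counted from the separated molecules, that is 8.6 kcal/mol higher, in electronic energy in the gas phase.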